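`O=[N+]([O-])/[CH:7]=[CH:4]/[CH:2]=[CH2:1].CCC(=O)[C:3](C)=[CH2:9]`

Take the ring of six atoms in which the bonds change: C1, C2, C4, C7, C3 and C9. You find them in the reaction as drawn: `O=[N+]([O-])/[CH:7]=[CH:4]/[CH:2]=[CH2:1].CCC(=O)[C:3](C)=[CH2:9]>>CCC(=O)[C@@:3]1(C)[C@H:7]([N+](=O)[O-])[CH:4]=[CH:2][CH2:1][CH2:9]1`. Four of them belong to the first molecule, a chain of four carbons with a nitro group on C7. C1-C2 and C4-C7 are drawn double there, and C2-C4 is drawn single. The other two belong to the second molecule, where C9-C3 is drawn double and C3 carries a methyl group and a propanoyl group. What must change? Two bonds form, C1-C9 and C7-C3, and they close the ring. C2-C4 rises to a double bond. C1-C2, C4-C7 and C9-C3 each drop to a single bond. The step drawn here, read from left to right, is a Diels-Alder reaction. The saddle point in the calculation is exo, with the propanoyl group as reference, and s-cis at the carbonyl group on C3.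

So how high is the barrier of this step, and is it one number? How does the figure respond to the level of theory, and how to the medium? Let us fix a convention. Unless something else is named, barriers are counted from the separated molecules and given in electronic energy, in the gas phase, at ωB97M-V/def2-TZVP//B3LYP-D3(BJ)/def2-SVP. The calculation arrives at a barrier that comes to 15.6 kcal/mol in electronic energy above the separated molecules at ωB97M-V/def2-TZVP//B3LYP-D3(BJ)/def2-SVP in the gas phase.

Now keep the geometries as they are and change only the level. Side by side, the barrier in electronic energy above the separated molecules in the gas phase, always with the saddle point and the minima on both sides as optimised at B3LYP-D3(BJ)/def2-SVP, comes to 6.8 kcal/mol at B3LYP-D3(BJ)/def2-SVP, 10.2 kcal/mol at M06-2X/6-31G(d), 11.3 kcal/mol at ωB97X-D/def2-SVP, 16.2 kcal/mol at ωB97X-D/def2-TZVP and 15.6 kcal/mol at ωB97M-V/def2-TZVP. How does each compare with the level that produced the geometries? Take them one at a time. Going from B3LYP-D3(BJ)/def2-SVP to M06-2X/6-31G(d)//B3LYP-D3(BJ)/def2-SVP, in electronic energy in the gas phase, raises the barrier, counted from the separated molecules, by 3.4 kcal/mol. Next, going from B3LYP-D3(BJ)/def2-SVP to ωB97X-D/def2-SVP//B3LYP-D3(BJ)/def2-SVP, in electronic energy in the gas phase, raises the barrier, counted from the separated molecules, by 4.5 kcal/mol. Then, going from B3LYP-D3(BJ)/def2-SVP to ωB97X-D/def2-TZVP//B3LYP-D3(BJ)/def2-SVP, in electronic energy in the gas phase, raises the barrier, counted from the separated molecules, by 9.4 kcal/mol.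

What does a continuum around the molecules do? You have four settings, two for each of two solvents. For one solvent, going from the gas phase to a conductor-like polarizable continuum model of acetonitrile at B3LYP-D3(BJ)/def2-SVP, in electronic energy, raises the barrier, counted from the separated molecules, by 1.3 kcal/mol, while going from the gas phase to the SMD (solvation model based on density) continuum model of acetonitrile at B3LYP-D3(BJ)/def2-SVP, in electronic energy, moves the barrier, counted from the separated molecules, by 0.9 kcal/mol: the two values count as about the same. For the other, going from the gas phase to a conductor-like polarizable continuum model of toluene at B3LYP-D3(BJ)/def2-SVP, in electronic energy, moves the barrier, counted from the separated molecules, by 0.8 kcal/mol: the two values count as about the same, while going from the gas phase to the SMD (solvation model based on density) continuum model of toluene at B3LYP-D3(BJ)/def2-SVP, in electronic energy, raises the barrier, counted from the separated molecules, by 1.2 kcal/mol.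

Where does the step lead? The step has a -31.1 kcal/mol reaction energy in electronic energy between the minima at the two ends of the path at B3LYP-D3(BJ)/def2-SVP in the gas phase. The calculation finds a -36.7 kcal/mol reaction energy in electronic energy between the minima at the two ends of the path at ωB97M-V/def2-TZVP//B3LYP-D3(BJ)/def2-SVP in the gas phase.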